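Begin with the reactant as drawn, `C=[C:5](/[C:8](C)=[CH:7]\C)/[C:6](N)=[N:9]\[H]`. C5 carries a terminal methylene group by a double bond, and it is singly bonded both to C8 and to C6. C6 is the carbon of an amidine: an amino group sits on it, and it is doubly bonded to N9, which carries H9. C8 bears a methyl group and is doubly bonded to C7, which bears one hydrogen and a further methyl group.

What has to happen to reach `C=[C:5]=[C:8](C)[CH2:7]C` and `N[C:6]#[N:9]`? H9 leaves nitrogen for carbon: N9-H9 breaks and C7-H9 forms. The link between the two fragments, C6-C5, breaks. In the drawn structures C6-N9 goes from double to triple, C5-C8 rises to a double bond, and C8-C7 drops to a single bond. The six atoms H9, N9, C6, C5, C8 and C7 make up the ring of the transition state.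

What would one expect from the structures alone? The forecaster reasoned that such a ring would let all changes run in a single smooth stage, with no intermediate. It thought that the amino group on C6 should steady the growing cyano group and so ease the loss of the small fragment. The forecaster argued that turning a conjugated diene into an allene should cost some stability, and it expected an overall step that runs only mildly against the energy. The forecaster concluded that the barrier should be the usual one for thermal fragmentations of this kind. It expected the loss of H9 from nitrogen and its arrival on carbon to be closely coupled, so that these two bonds would change together. The forecaster pictured the hydrogen roughly midway at the saddle, and it therefore expected a central transition state.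

Two conventions are needed for the walk along the path. First, energies are given in electronic energy at B3LYP-D3(BJ)/def2-SVP in the gas phase, unless something else is named, and a barrier is counted from the minimum at the reactant end of the path. Second, charges are IAO charges and bond orders are Wiberg bond orders in the IAO basis.

Where do H9 and the two fragments stand a good way up the climb? The things to look at are the distance from H9 to C7 and the stretch between C6 and C5: 26% into the stretch of the path in which the bonds change, the electronic energy at B3LYP-D3(BJ)/def2-SVP in the gas phase stands at 37.0 kcal/mol above the minimum at the reactant end of the path; C7-H9 is 1.76 Å long (bond order 0.09), N9-H9 is 1.05 Å long (0.81), C6-C5 is 1.84 Å long (0.75).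

How high is the top? The calculation finds a 59.7 kcal/mol barrier in electronic energy above the minimum at the reactant end of the path at B3LYP-D3(BJ)/def2-SVP in the gas phase. Single-point energies on the same geometries give a 65.4 kcal/mol barrier in electronic energy above the minimum at the reactant end of the path at ωB97M-V/def2-TZVP//B3LYP-D3(BJ)/def2-SVP in the gas phase. Set against this height, the blind forecast of 36.0 kcal/mol for the barrier in electronic energy above the minimum at the reactant end of the path at B3LYP-D3(BJ)/def2-SVP in the gas phase was 23.7 kcal/mol too low.

Where on the path does the top lie? The blind forecast that the transition state would be central does not hold: judged by how far the bond changes have come, the transition state is late.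

Does the path show any pause between its bond changes? On its shape, the forecast that the path would run in one stage holds: along the path the bonds change in one stage.

Now the sequence of the two bonds to H9. The forecast that the two bonds would change together along the path is left without a verdict here.

What is left at the product end? Look for H9 on its new carbon and for the gap between the allene carbon C5 and the cyanamide carbon C6: 99% into the stretch of the path in which the bonds change, the electronic energy at B3LYP-D3(BJ)/def2-SVP in the gas phase stands at 42.7 kcal/mol above the minimum at the reactant end of the path; C7-H9 is 1.11 Å long (bond order 0.87), N9-H9 is 1.95 Å long (0.05), C6-C5 is 2.60 Å long (0.04). At this level, that point lies further uphill than the mild rise that the forecaster expected for the overall step, though it is not yet the product minimum.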